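Note to self, bonds to keep straight for this step, drawn as `C[N:9]1[CH:7](N)[NH:4][C:2](C)(C)[CH2:8]1>>C/[N:9]=[CH:8]/[CH:2](C)C.[H]/[N:4]=[CH:7]/N`: C2-H8 forms, while C8-H8, C7-N9 and C2-N4 break. C8-N9 rises to a double bond. C7-N4 rises to a double bond.

Now read the reactant slowly. It is a five-membered ring, running N9, C7, N4, C2, C8 and back to N9. N9 carries a methyl group, C7 an amino group, and C2 two methyl groups. H8 starts on C8 and ends on C2, its neighbour in the ring. The ring comes apart into two molecules. One has N9 double-bonded to C8, with C2 now holding the former H8 and its two methyl groups. The other has N4 double-bonded to C7, with the amino group still on C7. At the saddle point the reacting atoms H8, C2, C8, N9, C7 and N4 form a ring of six atoms.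

So what is open? How high is this saddle point? How far does its barrier differ from one level to the next? And how far apart do the two ends of the path lie at each level?

The saddle point and the minima on both sides were optimised at B3LYP-D3(BJ)/def2-SVP. The other two levels are single points on those geometries. The level is B3LYP-D3(BJ)/def2-SVP in the gas phase and the energies are given in electronic energy, unless something else is named; a barrier is counted from the minimum at the reactant end of the path.

Shifts come before any barrier. Start with the level that keeps the basis set. Going from B3LYP-D3(BJ)/def2-SVP to B3LYP/def2-SVP//B3LYP-D3(BJ)/def2-SVP, in electronic energy in the gas phase, moves the barrier, counted from the minimum at the reactant end of the path, by 0.5 kcal/mol, which counts as about the same. Then take the level whose name differs in both parts. Going from B3LYP-D3(BJ)/def2-SVP to M06-2X/def2-TZVP//B3LYP-D3(BJ)/def2-SVP, in electronic energy in the gas phase, raises the barrier, counted from the minimum at the reactant end of the path, by 8.2 kcal/mol.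

Now the barriers themselves, in that order of levels. Keeping the structures of the saddle point and of the minima on both sides as B3LYP-D3(BJ)/def2-SVP gave them, the barrier in electronic energy above the minimum at the reactant end of the path in the gas phase is 76.9 kcal/mol at B3LYP-D3(BJ)/def2-SVP, 77.4 kcal/mol at B3LYP/def2-SVP and 85.2 kcal/mol at M06-2X/def2-TZVP.

The two ends of the path get their own note, in the same order. The step carries a 7.3 kcal/mol reaction energy in electronic energy between the minima at the two ends of the path at B3LYP-D3(BJ)/def2-SVP in the gas phase. Next comes a 3.7 kcal/mol reaction energy in electronic energy between the minima at the two ends of the path at B3LYP/def2-SVP//B3LYP-D3(BJ)/def2-SVP in the gas phase. Last comes a 10.8 kcal/mol reaction energy in electronic energy between the minima at the two ends of the path at M06-2X/def2-TZVP//B3LYP-D3(BJ)/def2-SVP in the gas phase.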